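`CO[C:4]1=[CH:8][CH:6]=[CH:3][C@@H:1]1[SiH3:2]>>CO[C@@:4]1([SiH3:2])[CH:8]=[CH:6][CH:3]=[CH:1]1`

`c1coc([C:4]2=[CH:8][CH:6]=[CH:3][C@H:1]2[SiH3:2])n1>>c1coc([C@@:4]2([SiH3:2])[CH:1]=[CH:3][CH:6]=[CH:8]2)n1`

Read from left to right, both reactions drawn here are of one class: each is a [1,5]-sigmatropic shift of a silyl group around a cyclopentadiene ring.

What stays the same in both reactions is the core: a cyclopentadiene ring of five carbon atoms carrying one silyl group. In each reactant as drawn, the silyl group stands through Si2 on C1, the ring carbon that also bears a hydrogen, and C1 is bonded directly to C4. The double bonds of the ring are C4-C8 and C6-C3. In both the methoxy member and the oxazol-2-yl member, the Si2-C1 bond breaks and the Si2-C4 bond forms. C4-C8 and C6-C3 each drop to a single bond, and C1-C3 and C8-C6 each rise to a double bond. The one group that is changed sits on C4, the atom at which the new bond to silicon forms, next to C1, the atom whose bond to silicon breaks. In the methoxy member it is a methoxy group, joined to C4 through its oxygen. In the oxazol-2-yl member it is an oxazole ring of five atoms, joined to C4 through the ring carbon that lies between its oxygen and its nitrogen. Each product has C4 as a ring carbon bearing both the silyl group and the changed group, and C1 as a ring carbon with hydrogen as its one substituent.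

No structure is optimised anew for either level: the geometries are those of B3LYP-D3(BJ)/def2-SVP; two barriers that lie 1.0 kcal/mol or less apart count as too close to call; the numbers compared are electronic energies in the gas phase; the two barriers have one kind of zero: the reactant at its lowest located minimum. The methoxy member comes to a barrier of 20.9 kcal/mol at B3LYP-D3(BJ)/def2-SVP, the oxazol-2-yl member to one of 18.0 kcal/mol; between the two lies a gap of 2.9 kcal/mol, the oxazol-2-yl member being the lower. The methoxy member's barrier stands at 19.3 kcal/mol and the oxazol-2-yl member's at 15.0 kcal/mol at ωB97M-V/def2-TZVP, a gap of 4.3 kcal/mol with the oxazol-2-yl member as the lower. With the change of level the methoxy member's barrier moves by -1.6 kcal/mol and the oxazol-2-yl member's by -3.0 kcal/mol: the gap (the oxazol-2-yl member's barrier less the methoxy member's) goes from -2.9 kcal/mol to -4.3 kcal/mol and so moves by 1.4 kcal/mol. For the 132 pairs counted in this class, which 107 reactions make up, a barrier's move has a median size of 1.8 kcal/mol, a gap's move one of 0.6 kcal/mol, and eight of ten gaps move by no more than 1.0 kcal/mol; of the 98 pairs whose gap is called at B3LYP-D3(BJ)/def2-SVP, the order is kept at ωB97M-V/def2-TZVP by 96, turned round by none and too close to call for 2; the count holds this pair too. Where a further pair of the class comes in, the estimate of the gap at ωB97M-V/def2-TZVP is the gap at B3LYP-D3(BJ)/def2-SVP, to within 1.0 kcal/mol in eight cases of ten; against a gap's 0.6 kcal/mol, a barrier's own median move is 1.8 kcal/mol: twice as much or more; these numbers are on the change of level alone, not on how true either level is. With 1.4 kcal/mol, the move of this pair's gap lies beyond the 1.0 kcal/mol that eight of ten keep; the oxazol-2-yl member has the lower barrier at B3LYP-D3(BJ)/def2-SVP and at ωB97M-V/def2-TZVP alike: the order holds.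

How often such an estimate holds was counted on some computed cases of the class; for further cases it may hold less often.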